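Student: a paper quotes one barrier for this rearrangement, so how high is it once the level is named?

Let us begin with the molecule, `CCO[C@@H:7]([CH:9]=[CH2:1])[O:8][C:3](C)=[CH2:5]`. C7 carries four different things: a hydrogen, an ethoxy group, the vinyl group C9-C1, and the oxygen O8. O8 in turn is bonded to C3, which bears a methyl group and the terminal methylene C5. Two carbon-carbon double bonds are thus linked through C7, O8 and C3, and their ends are C1 and C5.

Now read the product, `CCO/[CH:7]=[CH:9]/[CH2:1][CH2:5][C:3](C)=[O:8]`. C5-C1 forms, and O8-C7 breaks. C3-O8 rises to a double bond, which gives a methyl ketone, and C7-C9 rises to a double bond, which gives an enol ether that still bears the ethoxy group. C5-C3 drops to a single bond, and C9-C1 drops to a single bond. At the saddle point the reacting atoms form a ring of six atoms, and its shape is a chair.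

The saddle point and the minima on both sides were optimised at B3LYP-D3(BJ)/def2-SVP; each of the other levels is a single point on those structures. What does each of them give for the climb? What does each give for the reaction energy? By how much does each barrier differ from that of the geometry's own level?

One convention before any energy: what follows is electronic energy at B3LYP-D3(BJ)/def2-SVP in the gas phase wherever nothing else is named, with each barrier counted from the reactant at its lowest located minimum.

For the barriers, keeping the structures of the saddle point and of the minima on both sides as B3LYP-D3(BJ)/def2-SVP gave them, the barrier in electronic energy above the reactant at its lowest located minimum in the gas phase is 22.7 kcal/mol at B3LYP-D3(BJ)/def2-SVP, 22.1 kcal/mol at B3LYP-D3(BJ)/6-31G(d), 27.7 kcal/mol at ωB97X-D/6-311+G(d,p) and 28.4 kcal/mol at ωB97X-D/def2-TZVP.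

The reaction energies come next. The geometry's own level yields a -20.6 kcal/mol reaction energy in electronic energy between the separate, relaxed molecules of the two sides at B3LYP-D3(BJ)/def2-SVP in the gas phase. Next stands a -20.8 kcal/mol reaction energy in electronic energy between the separate, relaxed molecules of the two sides at B3LYP-D3(BJ)/6-31G(d)//B3LYP-D3(BJ)/def2-SVP in the gas phase. The third level has a -22.3 kcal/mol reaction energy in electronic energy between the separate, relaxed molecules of the two sides at ωB97X-D/6-311+G(d,p)//B3LYP-D3(BJ)/def2-SVP in the gas phase. The fourth has a -21.5 kcal/mol reaction energy in electronic energy between the separate, relaxed molecules of the two sides at ωB97X-D/def2-TZVP//B3LYP-D3(BJ)/def2-SVP in the gas phase.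

Now the shifts of the barrier, in the same order of levels. Set against B3LYP-D3(BJ)/def2-SVP, B3LYP-D3(BJ)/6-31G(d)//B3LYP-D3(BJ)/def2-SVP moves the barrier, counted from the reactant at its lowest located minimum, by 0.6 kcal/mol, which counts as about the same, both in electronic energy in the gas phase. Set against B3LYP-D3(BJ)/def2-SVP, ωB97X-D/6-311+G(d,p)//B3LYP-D3(BJ)/def2-SVP raises the barrier, counted from the reactant at its lowest located minimum, by 5.0 kcal/mol, both in electronic energy in the gas phase. Set against B3LYP-D3(BJ)/def2-SVP, ωB97X-D/def2-TZVP//B3LYP-D3(BJ)/def2-SVP raises the barrier, counted from the reactant at its lowest located minimum, by 5.7 kcal/mol, both in electronic energy in the gas phase.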